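Start with the ketone `O=[C:6]1[CH2:2][C:5](C2CC2)(C2CC2)[CH2:8]1`: a four-membered ring with a carbonyl group in it. C6 is the carbonyl carbon, C2 and C8 are the methylene carbons beside it, and C5, across the ring from C6, carries two cyclopropyl groups. The partner ketone `N#CC[C:5]1(CC#N)[CH2:2][C:6](=O)[CH2:8]1` has two cyanomethyl groups on C5 in their place, and the rest of the molecule is unchanged.

The step pulls the ring apart into two molecules: `O=[C:6]1[CH2:2][C:5](C2CC2)(C2CC2)[CH2:8]1>>O=[C:6]=[CH2:2].C1CC1[C:5](C1CC1)=[CH2:8]` for the cyclopropyl ketone and `N#CC[C:5]1(CC#N)[CH2:2][C:6](=O)[CH2:8]1>>N#CC[C:5](CC#N)=[CH2:8].O=[C:6]=[CH2:2]` for the cyanomethyl ketone. C2-C5 breaks and C8-C6 breaks, while C2-C6 rises to a double bond and C5-C8 rises to a double bond. One part of the ring leaves as ketene, the other as an alkene carrying the two groups. The groups that were swapped sit directly on C5, an atom at one end of a breaking bond.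

How high is the barrier with each pair of groups? How far has each breaking bond gone at the transition state, and what charge sits on the ring carbons there?

The level is ωB97M-V/def2-TZVP//B3LYP-D3(BJ)/def2-SVP in the gas phase, the energies are given in electronic energy and a barrier is counted from the reactant at its lowest located minimum, unless something else is named. From the cyclopropyl member to the cyanomethyl member the barrier in electronic energy above the reactant at its lowest located minimum at ωB97M-V/def2-TZVP//B3LYP-D3(BJ)/def2-SVP in the gas phase goes up by 9.4 kcal/mol, from 47.4 kcal/mol to 56.8 kcal/mol. For a second reading of the two barriers, the barrier in electronic energy above the reactant at its lowest located minimum at B3LYP-D3(BJ)/def2-SVP in the gas phase for the cyclopropyl member, 40.2 kcal/mol, is lower than that for the cyanomethyl member, 49.5 kcal/mol.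

Now the transition states. Charges are IAO charges and bond orders are Wiberg bond orders in the IAO basis, at B3LYP-D3(BJ)/def2-SVP. The swapped groups stand on C5. The next bond to ask about is C2-C5. The share of its change in bond order that C2-C5 has made at the transition state of the cyclopropyl member, 76%, is larger than that at the transition state of the cyanomethyl member, 70%. Which of the two breaking bonds has gone further in each ketone? At the transition state of the cyclopropyl member, C2-C5 is further along than C8-C6, and C2-C5 is further along than C8-C6 at the transition state of the cyanomethyl member. On the position of the saddle point along the path, the transition state is central in both members. Turning to the other breaking bond, C8-C6, and to the ring carbons C5, C8 and C6, the two members are about the same in the share of its change in bond order that C8-C6 has made, the charge on C5, the charge on C8 and the charge on C6, all at the transition state.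

Where does the step end, once ketene and alkene have separated? The reaction energy in electronic energy between the separate, relaxed molecules of the two sides at ωB97M-V/def2-TZVP//B3LYP-D3(BJ)/def2-SVP in the gas phase for the cyanomethyl member, 27.2 kcal/mol, is higher than that for the cyclopropyl member, 25.7 kcal/mol.

That leaves C2, the methylene carbon between C5 and the carbonyl carbon. The charge on C2 at the transition state of the cyanomethyl member, -0.37 e, is more positive than that at the transition state of the cyclopropyl member, -0.44 e. Does the charge on C2 go along with the barrier here?

In this pair the lower barrier in electronic energy above the reactant at its lowest located minimum at ωB97M-V/def2-TZVP//B3LYP-D3(BJ)/def2-SVP in the gas phase goes with the more negative charge on C2 at the transition state.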